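`C[C:9]1=[C:5](c2cccc([N+](=O)[O-])c2)[CH2:4][O:8][S@@:7](=O)[CH2:1]1>>C[C:9]([C:5](c1cccc([N+](=O)[O-])c1)=[CH2:4])=[CH2:1].O=[S:7]=[O:8]`

`CC(C)(C)O[C:5]1=[C:9](C)[CH2:1][S@@:7](=O)[O:8][CH2:4]1>>CC(C)(C)O[C:5]([C:9](C)=[CH2:1])=[CH2:4].O=[S:7]=[O:8]`

As drawn, from left to right, either reaction is a retro-hetero-Diels-Alder loss of sulfur dioxide from a sultine to a diene.

The single change between the two structures stands on C5: the 3-nitrophenyl member carries there a benzene ring joined through one ring carbon, with a nitro group at the meta position of that ring, and the tert-butoxy member carries an oxygen atom that links C5 to a tertiary butyl group. The rest of the two reactants is alike. Each is a six-membered ring made up of C1, C9, C5, C4, O8 and S7, in that sequence around the ring. C1 and C4 are methylene carbons, C9 and C5 are joined by the ring's one carbon-carbon double bond, C9 bears a methyl group, and S7 bears an exocyclic oxygen in addition to its ring neighbours C1 and O8. In both reactions two bonds break, C1-S7 and C4-O8, and none forms as drawn. C1-C9 rises to a double bond, C5-C4 rises to a double bond, and C9-C5 drops to a single bond. O8-S7 rises to a double bond. The changed group sits on C5, an end of both C9-C5 and C5-C4, and next to C4, the carbon that loses O8. The products are sulfur dioxide, made up of S7, O8 and the exocyclic oxygen, and an open-chain diene with C1 and C4 as its methylene ends, the methyl group on C9 and the changed group on C5.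

Which barrier is the lower is said only for gaps over 1.0 kcal/mol; no structure is optimised anew in the solvent model: the geometries are the gas-phase ones; the two barriers have one kind of zero: the reactant at its lowest located minimum; the barriers are told in electronic energy, all of them at B3LYP-D3(BJ)/def2-SVP. The barriers in the gas phase are 21.1 kcal/mol for the 3-nitrophenyl member and 22.6 kcal/mol for the tert-butoxy member; between the two lies a gap of 1.5 kcal/mol, the 3-nitrophenyl member being the lower. In a conductor-like polarizable continuum model of acetonitrile, the 3-nitrophenyl member has a barrier of 21.4 kcal/mol and the tert-butoxy member one of 22.0 kcal/mol: 0.6 kcal/mol apart, and so too close to call. Set against the gas phase, the conductor-like model of acetonitrile moves the 3-nitrophenyl member's barrier by +0.3 kcal/mol and the tert-butoxy member's by -0.6 kcal/mol; the gap, the tert-butoxy member's barrier less the 3-nitrophenyl member's, goes from +1.5 kcal/mol to +0.6 kcal/mol: a move of 0.9 kcal/mol. Across 240 counted pairs of 221 reactions in this class, the median size of a barrier's move is 0.5 kcal/mol, that of a gap's move 0.3 kcal/mol; 0.7 kcal/mol or less holds for eight of ten gaps; counted over the 117 pairs whose gap is called in the gas phase: the same order in the conductor-like model of acetonitrile in 109, the other order in none, too close to call in 8; this pair is one of those counted. Turning to a further pair of the class, the gap in the conductor-like model of acetonitrile is usually found within 0.7 kcal/mol of the gap in the gas phase; a single barrier moves further, though by less than twice as much: 0.5 kcal/mol in the median against 0.3 kcal/mol; these numbers leave aside how near the continuum model comes to the truth. For this pair the gap's move is 0.9 kcal/mol: beyond the 0.7 kcal/mol of eight in ten; and the order that is called in the gas phase cannot be called in the conductor-like model of acetonitrile.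

How often such an estimate holds was counted on some computed cases of the class; for further cases it may hold less often.

The members are compared by their exo transition states, and the endo ones are left out.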